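On seeing `CC(=O)[CH:7]=[N+:1]=[N-:6].COC(=O)O[CH:2]=[C:8](C)C>>COC(=O)O[C@@H:2]1[C@H:7](C(C)=O)[N:1]=[N:6][C:8]1(C)C` the forecaster thought of the acetyl group on C7 before anything else; it expected that group to draw electron density away from C7. The forecaster reasoned that the carbonate oxygen on C2 and the two methyl groups on C8 would push electron density into the double bond. It pictured a mildly electron-poor diazo compound meeting an electron-rich alkene.

What kind of step is this, and what does the drawing demand?

As drawn, from left to right, this step is a 1,3-dipolar cycloaddition of a diazo compound to an alkene.

Partner A is `CC(=O)[CH:7]=[N+:1]=[N-:6]`, which bears N1, N6 and C7, and partner B is `COC(=O)O[CH:2]=[C:8](C)C`, which bears C2 and C8. In the drawn product, C7-C2 forms and N6-C8 forms, closing a five-membered ring of C2, C7, N1, N6 and C8. C2-C8 drops to a single bond, and C7-N1 drops to a single bond. The ring keeps the acetyl group on C7, the carbonate oxygen on C2 and both methyl groups on C8.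

How high should the barrier be? The forecaster reasoned that the acetyl group and the carbonate oxygen would both help the step. It thought that the two methyl groups on C8 would raise the barrier. It also expected a carbonate oxygen to donate less strongly than a plain ether oxygen would, and that too should raise the barrier.

How should the two new bonds compare at the saddle point? The forecaster expected them to form very unevenly, with C7-C2 considerably more advanced than N6-C8. It reasoned that the methyl groups on C8 would hold N6 back. It therefore expected the carbon-carbon distance to be clearly the shorter of the two.

Where should the saddle point lie along the whole path? The forecaster judged that the transition state would be central. It pictured one bond as early and the other as past the midpoint of its formation.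

How high is the climb in the calculation? The setting, unless another is named: electronic energy, ωB97M-V/def2-TZVP//B3LYP-D3(BJ)/def2-SVP, the gas phase, with a barrier measured from the separated molecules. The first figure for this step is a 15.5 kcal/mol barrier in electronic energy above the separated molecules at B3LYP-D3(BJ)/def2-SVP in the gas phase. The second figure is a 20.5 kcal/mol barrier in electronic energy above the separated molecules at ωB97M-V/def2-TZVP//B3LYP-D3(BJ)/def2-SVP in the gas phase. The blind forecast of 17.5 kcal/mol for the barrier in electronic energy above the separated molecules at ωB97M-V/def2-TZVP//B3LYP-D3(BJ)/def2-SVP in the gas phase proved 3.0 kcal/mol too low.

What lies at the far side of that climb? The step as a whole comes to a reaction energy of -33.4 kcal/mol in electronic energy between the separate, relaxed molecules of the two sides at ωB97M-V/def2-TZVP//B3LYP-D3(BJ)/def2-SVP in the gas phase.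

Where do the forming bonds stand at the saddle point? The optimised structure has C7-C2 at 2.25 Å at the transition state. The forecast of 2.20 Å for C7-C2 proved 0.05 Å too short, which counts as a hit. At the nitrogen end the same structure has N6-C8 at 2.14 Å. The forecast of 2.55 Å for N6-C8 proved 0.41 Å too long. The guess that the carbon-carbon distance would be clearly the shorter does not hold. The finished ring has C7-C2 at 1.53 Å at the product end of the path and N6-C8 at 1.50 Å.

How many stages does the path have? The path runs in one stage.

What does it cost to bring the two molecules into the shape of the saddle point? In the calculation, the electronic distortion energy of partner A at B3LYP-D3(BJ)/def2-SVP in the gas phase, 27.1 kcal/mol, is larger than that of partner B, 12.5 kcal/mol. Against that cost stands an electronic interaction energy of -24.0 kcal/mol between the two distorted partners at the transition state at B3LYP-D3(BJ)/def2-SVP in the gas phase.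

Which pair of frontier orbitals lies closer? Here the comparison is plain: the gap from the HOMO of partner A to the LUMO of partner B at B3LYP-D3(BJ)/def2-SVP, 7.1 eV, is larger than the gap from the HOMO of partner B to the LUMO of partner A at B3LYP-D3(BJ)/def2-SVP, 4.2 eV.

How far have the bonds come at the saddle point? The bond orders are of Wiberg's kind, in the IAO basis and the charges are IAO charges, at B3LYP-D3(BJ)/def2-SVP. The new bonds show a C7-C2 bond order of 0.35 at the transition state and an N6-C8 bond order of 0.36. The bonds of the two molecules show a C7-N1 bond order of 1.20, a C2-C8 bond order of 1.43 and an N1-N6 bond order of 2.24. C7-C2 has made 37% of its change in bond order, and N6-C8 has made 38% of its change in bond order. The new bonds form more evenly than forecast, without the expected lead for C7-C2. On average the two forming bonds stand at 37% of their change in bond order. The blind forecast that the transition state would be central does not hold: the saddle point is early.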